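The forecaster could see the two drawn structures, the list of bonds that change and the method to be used, and none of the numbers that come out of it. The starting material is `[H]/N=[N:7]/C=[C:2](N)\[C:5](N)=N/[H]`. In it C5 is the carbon of an amidine group: it carries an amino nitrogen and an imino nitrogen, and its remaining bond goes to C2. C2 is an alkene carbon with an amino group of its own, and its alkene partner is bonded to N7, the inner nitrogen of the diazene end. The product is `[H]/N=[C:5](/N)[N:7]([NH-])C=[C:2]=[NH2+]`. Here the amidine carbon sits on N7, the outer nitrogen is drawn with a negative charge, and C2 has become the middle carbon of a cumulated chain that ends in a positively charged nitrogen. Two bonds change. C5-C2 breaks. C5-N7 forms. The reacting atoms make a ring of four atoms at the saddle point.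

The forecaster pictured the step as the amidine carbon sliding along a three-atom span in one motion. It reasoned that a shift over so short a span should be awkward in geometry and poorly allowed by the orbitals, so that the climb should be that of a thermally forbidden shift. The forecaster thought the two nitrogens on the migrating carbon could support some positive character there. It also reasoned that a product with separated charges and no medium around it should lie well above the neutral starting material. The forecaster concluded that the saddle point should therefore come late, with the breaking bond expected to be already long and the forming bond expected to be somewhat the shorter of the two.

Geometry comes before energy. At the start, the calculation gives C5-C2 measuring 1.51 Å at the reactant end of the path, an ordinary single bond between two carbons. At the saddle point it gives C5-C2 measuring 2.06 Å at the transition state. On that distance: the forecast of 2.10 Å for C5-C2 was 0.04 Å too long, which counts as a hit. The new bond to nitrogen is the next thing to ask about, and the calculation gives C5-N7 measuring 1.65 Å, against C5-N7 measuring 1.53 Å at the product end of the path. On that distance: the blind forecast of 1.95 Å for C5-N7 at the transition state was 0.30 Å too long.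

Lengths are one way to ask how far the bonds have come, and bond orders are another; the bond orders are of Wiberg's kind, in the IAO basis and the charges are IAO charges. The calculation gives a bond order of 0.65 for C5-N7 at the transition state and a bond order of 0.39 for C5-C2. Put as progress, C5-N7 stands at 77% of its change in bond order, and C5-C2 stands at 60% of its change in bond order. For the pair, on average the two forming and breaking bonds stand at 69% of their change in bond order. On the position of the saddle point: the blind forecast that the transition state would be late holds: the transition state is late.

What remains is the cost of getting there. For the energies, the level is B3LYP-D3(BJ)/def2-SVP in the gas phase and the energies are given in electronic energy, unless something else is named; a barrier is counted from the minimum at the reactant end of the path. The far end of the path is reached with a 45.5 kcal/mol reaction energy in electronic energy between the minima at the two ends of the path at B3LYP-D3(BJ)/def2-SVP in the gas phase. For the climb itself the calculation gives a 62.5 kcal/mol barrier in electronic energy above the minimum at the reactant end of the path at B3LYP-D3(BJ)/def2-SVP in the gas phase. On that height: the blind forecast of 55.0 kcal/mol for the barrier in electronic energy above the minimum at the reactant end of the path at B3LYP-D3(BJ)/def2-SVP in the gas phase was 7.5 kcal/mol too low.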